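`C[N:6]=[N+:1]=[N-:2].c1coc(C[C:9]#[CH:7])n1`

A methyl group sits on N6, at one end of the azide chain N6, N1, N2. N1 in the middle carries the formal positive charge. N2 at the other end carries the formal negative charge and no substituent. On the alkyne, C7 is the terminal carbon and bears one hydrogen. C9 bears a methylene group, and that methylene links it to a five-membered ring holding one oxygen and one nitrogen. Here is the step: `C[N:6]=[N+:1]=[N-:2].c1coc(C[C:9]#[CH:7])n1>>C[n:6]1[n:1][n:2][c:9](Cc2ncco2)[cH:7]1`. The step drawn here, read from left to right, is a 1,3-dipolar cycloaddition of an azide to an alkyne. Two bonds form, N6-C7 and N2-C9. The methyl group then stands on a ring nitrogen, and the methylene group stands on a ring carbon. At the saddle point the reacting atoms form a ring of five atoms.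

Now I want a number for this saddle point, and I see several on offer. How high is the barrier? In which kind of energy do I state it? From which starting point do I count it? I fix the convention now: unless the sentence names something else, read every energy as electronic energy at ωB97M-V/def2-TZVP on geometries from B3LYP-D3(BJ)/def2-SVP in the gas phase and every barrier as measured from the separated molecules.

I take the bare electronic energy as my base. The calculation gives a barrier of 19.2 kcal/mol at ωB97M-V/def2-TZVP//B3LYP-D3(BJ)/def2-SVP in the gas phase, in electronic energy, above the separated molecules. Next I add zero-point energy. That brings me to a barrier of 19.9 kcal/mol at ωB97M-V/def2-TZVP//B3LYP-D3(BJ)/def2-SVP in the gas phase, in electronic energy with zero-point energy, above the separated molecules. Enthalpy is my next kind of energy. I write down a barrier of 19.5 kcal/mol at ωB97M-V/def2-TZVP//B3LYP-D3(BJ)/def2-SVP in the gas phase, in enthalpy, above the separated molecules. Now free energy, with every vibration harmonic. Here I get a barrier of 31.5 kcal/mol at ωB97M-V/def2-TZVP//B3LYP-D3(BJ)/def2-SVP in the gas phase, in free energy (harmonic, 1 atm), above the separated molecules. The treatment after Grimme gives each vibration an entropy between that of a harmonic oscillator and that of a free rotor, closer to the rotor the softer the vibration, while zero-point energy and enthalpy stay harmonic. With that treatment I have a barrier of 32.4 kcal/mol at ωB97M-V/def2-TZVP//B3LYP-D3(BJ)/def2-SVP in the gas phase, in free energy (low modes after Grimme, 1 atm), above the separated molecules. The last change is the standard state. My harmonic value there is a barrier of 29.6 kcal/mol at ωB97M-V/def2-TZVP//B3LYP-D3(BJ)/def2-SVP in the gas phase, in free energy (harmonic, 1 M), above the separated molecules. My value with the low-mode treatment is a barrier of 30.5 kcal/mol at ωB97M-V/def2-TZVP//B3LYP-D3(BJ)/def2-SVP in the gas phase, in free energy (low modes after Grimme, 1 M), above the separated molecules.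

Then the starting point. Everything so far stands on the separated molecules. The two partners also form a complex, and that complex is the minimum at the reactant end of the path. I move my zero there. From this minimum I count a barrier of 22.3 kcal/mol at ωB97M-V/def2-TZVP//B3LYP-D3(BJ)/def2-SVP in the gas phase, in electronic energy, above the complex of the two partners. I do the same for the free energy and note a barrier of 25.9 kcal/mol at ωB97M-V/def2-TZVP//B3LYP-D3(BJ)/def2-SVP in the gas phase, in free energy (harmonic, 1 atm), above the complex of the two partners. How far apart do the two zeros lie? Counted from the complex of the two partners the barrier in electronic energy at B3LYP-D3(BJ)/def2-SVP in the gas phase is 4.6 kcal/mol higher than counted from the separated molecules. The depth of the complex is no sharp number here: in a double-zeta basis close partners borrow each other's basis functions, and that lowers both the complex and the transition state by a few kcal/mol against the separated molecules.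

Now I follow the path to its other end, the product `Cn1cc(Cc2ncco2)nn1`. The path has a -73.8 kcal/mol reaction energy at B3LYP-D3(BJ)/def2-SVP in the gas phase, in electronic energy, between the minima at the two ends of the path. The step has a -74.9 kcal/mol reaction energy at ωB97M-V/def2-TZVP//B3LYP-D3(BJ)/def2-SVP in the gas phase, in electronic energy, between the minima at the two ends of the path.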